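How high is the barrier of this step, and which of the numbers people quote is it?

Begin with the drawing: `C[C@:8]12[N:10]=[N:4][C@H:3]([N:1]=[N:7]1)[C:11](CO)=[CH:2]2>>C[c:8]1[n:10][n:4][cH:3][c:11](CO)[cH:2]1.[N:1]#[N:7]`. C8 is a bridgehead that carries a methyl group, and C3 is the other bridgehead and carries a hydrogen. C11, next to C3, bears the hydroxymethyl group, and C2, next to C8, bears a hydrogen. Three bridges join the two bridgeheads: N1 with N7, N4 with N10, and C11 with C2, each pair drawn with a double bond. The bonds C8-N7 and N1-C3 break. N1 and N7 leave as `N#N`, and the six atoms C8, N10, N4, C3, C11 and C2 remain as the ring of `Cc1cc(CO)cnn1`.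

As drawn, from left to right, this step is a retro-Diels-Alder loss of dinitrogen from the bicyclic adduct of an azine and an alkyne.

From these structures the forecaster reasoned that the breaking bonds were weak single bonds beside a nitrogen pair primed to become dinitrogen. It reasoned that the saddle point would already share in the gain of the new ring. The forecaster thought that the methyl and hydroxymethyl groups would be spectators. It expected the opened cage, the new ring and the triple bond of dinitrogen to push the energy down. The forecaster concluded with one figure for the barrier and one for the reaction energy.

For what comes now, the level is ωB97M-V/def2-TZVP//B3LYP-D3(BJ)/def2-SVP in the gas phase, the energies are given in electronic energy and a barrier is counted from the reactant at its lowest located minimum, unless something else is named. The calculation finds a 2.2 kcal/mol barrier in electronic energy above the reactant at its lowest located minimum at ωB97M-V/def2-TZVP//B3LYP-D3(BJ)/def2-SVP in the gas phase. The blind forecast of 12.0 kcal/mol for the barrier in electronic energy above the reactant at its lowest located minimum at ωB97M-V/def2-TZVP//B3LYP-D3(BJ)/def2-SVP in the gas phase turned out 9.8 kcal/mol too high.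

That was the bare electronic energy, and the other kinds of energy now come in turn. Next comes a 1.4 kcal/mol barrier in electronic energy with zero-point energy above the reactant at its lowest located minimum at ωB97M-V/def2-TZVP//B3LYP-D3(BJ)/def2-SVP in the gas phase. The enthalpy of activation is the heat taken up at constant pressure in going from the reactant to the saddle point. For that quantity the step shows a 1.3 kcal/mol barrier in enthalpy above the reactant at its lowest located minimum at ωB97M-V/def2-TZVP//B3LYP-D3(BJ)/def2-SVP in the gas phase. In free energy it shows a 1.3 kcal/mol barrier in free energy (harmonic, 1 atm) above the reactant at its lowest located minimum at ωB97M-V/def2-TZVP//B3LYP-D3(BJ)/def2-SVP in the gas phase. Another treatment of the low modes yields a 1.3 kcal/mol barrier in free energy (low modes after Grimme, 1 atm) above the reactant at its lowest located minimum at ωB97M-V/def2-TZVP//B3LYP-D3(BJ)/def2-SVP in the gas phase. Changing the standard state yields a 1.3 kcal/mol barrier in free energy (harmonic, 1 M) above the reactant at its lowest located minimum at ωB97M-V/def2-TZVP//B3LYP-D3(BJ)/def2-SVP in the gas phase. With both changes in place one has a 1.3 kcal/mol barrier in free energy (low modes after Grimme, 1 M) above the reactant at its lowest located minimum at ωB97M-V/def2-TZVP//B3LYP-D3(BJ)/def2-SVP in the gas phase. Back at the geometry's own method, at B3LYP-D3(BJ)/def2-SVP in the gas phase, free energy (harmonic, 1 atm) in place of electronic energy moves the barrier, counted from the reactant at its lowest located minimum, by 0.9 kcal/mol: the two values count as about the same.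

Turning to the method, the barrier in electronic energy above the reactant at its lowest located minimum in the gas phase, always with the saddle point and the minima on both sides as optimised at B3LYP-D3(BJ)/def2-SVP, comes to 1.2 kcal/mol at B3LYP-D3(BJ)/def2-SVP, 1.1 kcal/mol at B3LYP/6-31G(d), 1.8 kcal/mol at M06-2X/6-311+G(d,p), 2.3 kcal/mol at ωB97X-D/6-311+G(d,p) and 2.2 kcal/mol at ωB97M-V/def2-TZVP. Take the shifts one at a time. To start, with B3LYP-D3(BJ)/def2-SVP as the reference, B3LYP/6-31G(d)//B3LYP-D3(BJ)/def2-SVP moves the barrier, counted from the reactant at its lowest located minimum, by no more than 0.1 kcal/mol, in electronic energy in the gas phase: the two values count as about the same. Likewise, with B3LYP-D3(BJ)/def2-SVP as the reference, M06-2X/6-311+G(d,p)//B3LYP-D3(BJ)/def2-SVP moves the barrier, counted from the reactant at its lowest located minimum, by no more than 0.6 kcal/mol, in electronic energy in the gas phase: the two values count as about the same. Finally, with B3LYP-D3(BJ)/def2-SVP as the reference, ωB97X-D/6-311+G(d,p)//B3LYP-D3(BJ)/def2-SVP gives a barrier, counted from the reactant at its lowest located minimum, that is 1.1 kcal/mol higher, in electronic energy in the gas phase.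

Now to where the step leads. The step delivers a -62.2 kcal/mol reaction energy in electronic energy between the minima at the two ends of the path at B3LYP-D3(BJ)/def2-SVP in the gas phase. It also shows a -62.4 kcal/mol reaction energy in electronic energy between the minima at the two ends of the path at ωB97M-V/def2-TZVP//B3LYP-D3(BJ)/def2-SVP in the gas phase. Apart, the molecules give a -60.6 kcal/mol reaction energy in electronic energy between the separate, relaxed molecules of the two sides at ωB97M-V/def2-TZVP//B3LYP-D3(BJ)/def2-SVP in the gas phase. The blind forecast of -65.0 kcal/mol for the reaction energy in electronic energy between the separate, relaxed molecules of the two sides at ωB97M-V/def2-TZVP//B3LYP-D3(BJ)/def2-SVP in the gas phase turned out 4.4 kcal/mol too low.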